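`CC(=O)N[C@]1(C)C[C@H:4]2[CH:2]=[CH:5][C@@H:9]1[N:7]=[N:6]2`

Reading this as a synthetic chemist, I start at the two ring carbons that hold the nitrogens. C4 carries one hydrogen and is joined to N6, to the alkene carbon C2 and to a methylene group. C9 also carries one hydrogen and is joined to N7, to the alkene carbon C5 and to a quaternary carbon bearing a methyl group and an acetamido group. That quaternary carbon is also bonded to the methylene group. The carbon skeleton is a six-membered ring, and a double-bonded nitrogen pair bridges it. The step as drawn is `CC(=O)N[C@]1(C)C[C@H:4]2[CH:2]=[CH:5][C@@H:9]1[N:7]=[N:6]2>>CC(=O)N[C@]1(C)C[CH:4]=[CH:2][CH:5]=[CH:9]1.[N:6]#[N:7]`. As drawn, from left to right, this step is a retro-Diels-Alder loss of dinitrogen from the bicyclic adduct of an azine and an alkene. C4-N6 and N7-C9 break, and the two nitrogens leave as dinitrogen. C4-C2 and C9-C5 rise to double bonds and N6-N7 rises to a triple bond, while C5-C2 drops to a single bond.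

The forecaster reasoned that expelling a very stable small molecule from a bicycle should be facile. It thought that the double bond next to C4 and C9 would keep the electron reorganization smooth. The forecaster mistakenly took C9 to be more substituted than C4, though the extra substituents sit on the carbon next to C9, and argued from this that C9 would better accept partial radical character, so N7-C9 should lengthen ahead of C4-N6. It judged that a strongly exothermic step should avoid a very late transition state. The forecaster pictured a central transition state, and it expected one continuous stage with no intermediate.

Throughout, energies are given in electronic energy at B3LYP-D3(BJ)/def2-SVP in the gas phase and a barrier is counted from the minimum at the reactant end of the path, unless something else is named. By bond order is meant the Wiberg bond order in the IAO basis.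

Where does the transition state lie on the way? 24% of the stretch of the path in which the bonds change lies before the transition state. The two bonds to watch are C4-N6 and N7-C9, and at 24% of the stretch of the path in which the bonds change, the electronic energy at B3LYP-D3(BJ)/def2-SVP in the gas phase is 6.3 kcal/mol above the minimum at the reactant end of the path, with C4-N6 at 1.80 Å (bond order 0.60), N7-C9 at 1.84 Å (0.59). The climb comes out as a barrier of 9.8 kcal/mol at ωB97M-V/def2-TZVP//B3LYP-D3(BJ)/def2-SVP in the gas phase, in electronic energy, above the minimum at the reactant end of the path, and as a barrier of 6.3 kcal/mol at B3LYP-D3(BJ)/def2-SVP in the gas phase, in electronic energy, above the minimum at the reactant end of the path. The blind forecast of 24.0 kcal/mol for the barrier in electronic energy above the minimum at the reactant end of the path at B3LYP-D3(BJ)/def2-SVP in the gas phase was 17.7 kcal/mol too high.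

Do the two carbon-nitrogen bonds go one after the other? The blind forecast that N7-C9 would change before C4-N6 along the path does not hold: along the path N7-C9 and C4-N6 change together. At the transition state, N7-C9 and C4-N6 are about equally far along. N7-C9 reaches half of its change at 33% of the stretch of the path in which the bonds change, and C4-N6 reaches half of its change at 34% of that stretch. On the position of the transition state, the blind forecast that the transition state would be central does not hold: the two breaking bonds have made 36% of their change in bond order at the transition state, on average: by that measure (under 40% early, over 60% late) it is early; where it lies on the way, in per cent of the stretch, is another measure. The blind forecast that the path would run in one stage holds: the path has a single stage.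

Now back to C4-N6 and N7-C9, where at 96% of the stretch of the path in which the bonds change, the electronic energy at B3LYP-D3(BJ)/def2-SVP in the gas phase is 24.9 kcal/mol below the minimum at the reactant end of the path, with C4-N6 at 2.54 Å (bond order 0.05), N7-C9 at 2.50 Å (0.06). From the point at 96% of that stretch the energy has 12.2 kcal/mol yet to fall to the minimum at the product end of the path. The step has a -37.1 kcal/mol reaction energy at B3LYP-D3(BJ)/def2-SVP in the gas phase, in electronic energy, between the minima at the two ends of the path.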